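Student: What has to happen to the bonds in `C=[N:7][C:2](=C)C.N[CH:4]=[O:8]>>C=[N:7][CH:4](N)[O:8][C:2](=C)C`?

Tutor: Two bonds have to be made, N7-C4 and C2-O8, and one has to be broken, C2-N7, while C4-O8 drops to a single bond. A class means here the same pattern of bonds that form, break or change their order, between the same elements; its members are steps of two public data sets, computed anew. Now take the two molecules in turn. One is an imine that carries an alkene group on its nitrogen. N7 has a double bond to a methylene carbon, and that double bond stands unchanged on both sides of the arrow. Its other bond, a single one, goes to C2. C2 is an alkene carbon with three neighbours: N7, a methyl group, and a second methylene carbon joined to it by a double bond. The other molecule is formamide. Its carbonyl carbon, C4, bears one hydrogen, an amino group and a double bond to O8, and O8 has no other neighbour. All atoms are neutral as drawn, on both sides of the arrow. N7 parts from C2 and attaches to C4, and C2 attaches to O8. No hydrogen changes its place in this step, and the amino group and the methyl group stay on the atoms that carry them. At the saddle point the reacting atoms N7, C4, O8 and C2 form a ring of four atoms. In the product, C4 is a saturated carbon bearing hydrogen, the amino group, N7 and O8, and O8 is a bridge between C4 and C2. N7 now joins its methylene carbon to C4, and C2 bears O8 beside its methyl group and its methylene carbon.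

Barriers from the separated molecules, in electronic energy, in the gas phase, on geometries optimised at B3LYP-D3(BJ)/def2-SVP. 64.7 kcal/mol at B3LYP/def2-SVP, 59.9 kcal/mol at B3LYP-D3(BJ)/def2-SVP: this step's barrier moves by -4.8 kcal/mol between the two. Eight of ten of the 121 steps of its class computed alike show a move between -7.3 kcal/mol and -4.1 kcal/mol, with a median of -5.4 kcal/mol: this step lies inside that span. A next step of this class computed alike: its barrier at B3LYP/def2-SVP plus the class's median, give or take 1.9 kcal/mol, is what to expect at B3LYP-D3(BJ)/def2-SVP: it held in eight of ten or more of these steps. This step's own sum, 59.3 kcal/mol, misses its barrier at B3LYP-D3(BJ)/def2-SVP by 0.6 kcal/mol: within the allowance; taken as it is, the barrier at B3LYP/def2-SVP misses that at B3LYP-D3(BJ)/def2-SVP by 4.8 kcal/mol; this step is itself among the 121 steps counted.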